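`Clc1ccccc1[C:9]1=[CH:5][CH2:8]O[CH2:6]1>>Clc1ccccc1-[c:9]1[cH:5][cH:8]o[cH:6]1.[H][H]`

`Cl[C:9]1=[CH:5][CH2:8]O[CH2:6]1>>Cl[c:9]1[cH:5][cH:8]o[cH:6]1.[H][H]`

The pair shown is made of two reactions of a single class: from left to right as drawn, a loss of dihydrogen from a five-membered ring (a 1,4-elimination across the ring) each time.

Both reactions start from a single molecule, a five-membered ring of four carbons and one oxygen, in which the oxygen joins C8 and C6 and a double bond joins C5 and C9. C8 carries H8 and C6 carries H6, each beside a second hydrogen. Both right-hand sides hold two molecules: a furan built from the same ring atoms, with one hydrogen each on C8 and C6, and dihydrogen. H8-H6 is the new bond between hydrogens, and H8-C8 and C6-H6 are gone. Drawn with localised bonds, the furan shows the ring rearranged: C8-C5 and C9-C6 each rise to a double bond, and C5-C9 drops to a single bond. The one group changed is the group on C9, a 2-chlorophenyl ring in the 2-chlorophenyl member and a chlorine atom in the chloro member. It stands on C9 on both sides. C9 is an end of C5-C9 and of C9-C6, and it is next to C6, the carbon that loses H6. C5 lies between C9 and C8. In the 2-chlorophenyl member, the chlorine sits further off, on the outer ring.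

Neither kind of energy has structures of its own: structures and harmonic frequencies are those of B3LYP-D3(BJ)/def2-SVP; a difference of 1.0 kcal/mol or less is too close to call; above that, the lower reaction energy is the more negative or less positive one; neither the level nor the medium changes: each number is a reaction energy at B3LYP-D3(BJ)/def2-SVP in the gas phase; a reaction energy is, for both members, the difference between the separate, relaxed molecules of the two sides, left-hand side subtracted from right-hand side; the zero-point-corrected energy of a molecule is its electronic energy together with what its harmonic vibrations hold at absolute zero.

For the reaction energy in electronic energy the calculation returns 12.8 kcal/mol for the 2-chlorophenyl member and 15.1 kcal/mol for the chloro member: the 2-chlorophenyl member is lower in reaction energy by 2.3 kcal/mol.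

The reaction energies in the zero-point-corrected energy are 5.1 kcal/mol (the 2-chlorophenyl member) and 7.4 kcal/mol (the chloro member); the two differ by 2.3 kcal/mol, with the 2-chlorophenyl member the lower.

The difference, the chloro member's reaction energy less the 2-chlorophenyl member's, is what a formal exchange would cost or give: the chloro member's reaction forwards together with the 2-chlorophenyl member's backwards.

On going from electronic energy to the zero-point-corrected energy the reaction energy of the 2-chlorophenyl member shifts by -7.7 kcal/mol, the one of the chloro member by -7.7 kcal/mol; the difference is +2.3 kcal/mol both times: unchanged to the tenth.

For 213 pairs from 178 reactions of the class, this change of the kind of energy shifts a reaction energy by 7.7 kcal/mol and the difference within a pair by 0.1 kcal/mol, median sizes; in eight pairs out of ten the difference changes by at most 0.1 kcal/mol; for the 88 pairs that can be ranked in electronic energy, the ranking in the zero-point-corrected energy is the same in 80, reversed in none and too close to call in 8; that count includes this pair.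

If the pair is a new one of this class, the difference in the zero-point-corrected energy can be put equal to the one in electronic energy, a rule that is off by 0.1 kcal/mol or less eight times out of ten; in 80 of the 88 ranked pairs the lower member stays the same; one reaction energy alone shifts by 7.7 kcal/mol in the median, at least double the 0.1 kcal/mol of a difference; whether the harmonic treatment is right in itself, these counts do not say.

The rule holds exactly here: the difference is the same to the tenth at both settings; and the 2-chlorophenyl member keeps the lower reaction energy from electronic energy to the zero-point-corrected energy.

How often such an estimate holds was counted on some computed cases of the class; for further cases it may hold less often.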